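`CC(C)(C)[CH:6]=[CH2:8].C[C:4](=[O:9])[O:5][OH:7]>>CC(C)(C)[C@@H:6]1[CH2:8][O:7]1.C[C:4]([OH:9])=[O:5]`

`COB(OC)[CH:6]=[CH2:8].C[C:4](=[O:9])[O:5][OH:7]>>COB(OC)[C@@H:6]1[CH2:8][O:7]1.C[C:4]([OH:9])=[O:5]`

The two reactions drawn here belong to one class: read from left to right, each is an epoxidation of an alkene by a peracid (the Prilezhaev reaction).

Same in both: the oxidant, peracetic acid. Its C4 carries a methyl group, a double bond to O9 and a single bond to O5; O5 is linked to O7, and O7 carries H7. Also the same in both is the alkene unit, a terminal one: C8 is a bare methylene end, and C6 has one hydrogen plus the group that varies. Three bonds form: C8-O7, C6-O7 and H7-O9. Two break: O7-H7 and O7-O5. C8-C6 drops to a single bond, C4-O9 drops to a single bond, and O5-C4 rises to a double bond. The one change is the group on C6. In the tert-butyl member it is a carbon bearing three methyl groups; in the dimethoxyboryl member it is a boron bearing two methoxy groups. Either way the group is attached directly to C6, a reacting atom that gains a bond to O7, and none of the group's own bonds form or break. Each member gives acetic acid and an epoxide, a three-membered ring of two carbons and one oxygen. Its ring atoms are C6, C8 and O7, and the varied group stays on C6.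

At 1.0 kcal/mol or less a gap counts as too close to call; the barriers are given in electronic energy, in the gas phase; a barrier means, for both members, the height above the separated molecules; the energies at both levels rest on the geometries optimised at B3LYP-D3(BJ)/def2-SVP. The barriers at B3LYP-D3(BJ)/def2-SVP are 10.8 kcal/mol for the tert-butyl member and 10.6 kcal/mol for the dimethoxyboryl member, a gap of 0.2 kcal/mol: too close to call. At B3LYP-D3(BJ)/def2-TZVP the calculation gives 12.9 kcal/mol for the tert-butyl member and 14.2 kcal/mol for the dimethoxyboryl member; between the two lies a gap of 1.3 kcal/mol, the tert-butyl member being the lower. Set against B3LYP-D3(BJ)/def2-SVP, B3LYP-D3(BJ)/def2-TZVP moves the tert-butyl member's barrier by +2.1 kcal/mol and the dimethoxyboryl member's by +3.6 kcal/mol; the dimethoxyboryl member's barrier less the tert-butyl member's makes a gap of -0.2 kcal/mol before the change and of +1.3 kcal/mol after, a move of 1.5 kcal/mol. Taking the counted pairs of the class together, 551 pairs of 404 reactions, a single barrier moves by a median of 1.8 kcal/mol, the gap of a pair by a median of 0.5 kcal/mol, signs left aside; eight of ten gaps stay within 1.0 kcal/mol; the order that is called at B3LYP-D3(BJ)/def2-SVP, in 390 pairs, stands at B3LYP-D3(BJ)/def2-TZVP in 355, is turned round in none and is too close to call in 35; this pair is one of those counted. Turning to a further pair of the class, the gap at B3LYP-D3(BJ)/def2-TZVP is estimated as the gap at B3LYP-D3(BJ)/def2-SVP, plus or minus 1.0 kcal/mol in eight cases of ten; a barrier by itself moves by 1.8 kcal/mol in the median, at least twice as far as a gap (0.5 kcal/mol); how true either level is lies outside these numbers. For this pair the gap's move is 1.5 kcal/mol: beyond the 1.0 kcal/mol that covers eight cases of ten; too close to call at B3LYP-D3(BJ)/def2-SVP, the pair's order is called at B3LYP-D3(BJ)/def2-TZVP: the tert-butyl member has the lower barrier.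

How often such an estimate holds was counted on some computed cases of the class; for further cases it may hold less often.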